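All four paths start from the same two molecules, `CC[N-:7]/[N+:5](C)=[N:9]/C` and `CO[CH:2]=[CH2:3]`. One is a chain of three nitrogens. N7 carries an ethyl group and a formal negative charge, N5 carries a methyl group and a formal positive charge, and N9 carries a methyl group and is double-bonded to N5. The other is an alkene with a methoxy group on C2, and C3 is its methylene end. In each path the two outer nitrogens, N7 and N9, bond to the two alkene carbons, and a five-membered ring closes from N7, N5, N9, C2 and C3. Two bonds form. N9-N5 drops to a single bond, C2-C3 drops to a single bond, and the product as drawn carries no formal charges.

Where do the paths part? One fork lies in which nitrogen takes which carbon. Paths 1 and 2 join N9 to C3 and N7 to C2, as in the drawing for path 1: `CC[N-:7]/[N+:5](C)=[N:9]/C.CO[CH:2]=[CH2:3]>>CC[N:7]1[N:5](C)[N:9](C)[CH2:3][C@@H:2]1OC`. Paths 3 and 4 join N9 to C2 and N7 to C3, as in the drawing for path 4: `CC[N-:7]/[N+:5](C)=[N:9]/C.CO[CH:2]=[CH2:3]>>CC[N:7]1[N:5](C)[N:9](C)[C@@H:2](OC)[CH2:3]1`.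

The other fork keeps the bonds and changes the name. With the methoxy group as reference, the transition state is endo on paths 1 and 3 and exo on paths 2 and 4. The products of each pair are drawn as mirror images, but the hand shown at C2 is arbitrary, as each path gives both enantiomers. As drawn, path 1 leads to `CCN1[C@@H](OC)CN(C)N1C` and path 2 to `CCN1[C@H](OC)CN(C)N1C`, while path 3 leads to `CCN1C[C@@H](OC)N(C)N1C` and path 4 to `CCN1C[C@H](OC)N(C)N1C`.

What does each transition state look like at its new bonds? Throughout, the bond orders are of Wiberg's kind, in the IAO basis, at B3LYP-D3(BJ)/def2-SVP. Path 1 reaches its transition state with lengths of 2.09 Å for N9-C3 and 2.15 Å for N7-C2 at the transition state of path 1. N9-C3 stands at 42% of its change in bond order, and N7-C2 stands at 38% of its change in bond order.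

Path 4 makes the other pair of bonds, in the exo form. The optimised structure has lengths of 2.16 Å for N9-C2 and 2.09 Å for N7-C3 at the transition state of path 4. N9-C2 stands at 37% of its change in bond order, and N7-C3 stands at 43% of its change in bond order.

Path 2 has the bonds of path 1, in the exo form. Its saddle point shows lengths of 2.01 Å for N9-C3 and 2.27 Å for N7-C2 at the transition state of path 2. N9-C3 stands at 46% of its change in bond order, and N7-C2 stands at 38% of its change in bond order.

Path 3 has the bonds of path 4, in the endo form. Here the calculation finds lengths of 2.15 Å for N9-C2 and 2.08 Å for N7-C3 at the transition state of path 3. N9-C2 stands at 37% of its change in bond order, and N7-C3 stands at 44% of its change in bond order.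

How high does each barrier stand? What follows is electronic energy at ωB97M-V/def2-TZVP on geometries from B3LYP-D3(BJ)/def2-SVP in the gas phase, with each barrier counted from the separated molecules, wherever nothing else is named. In rising order of the barrier in electronic energy above the separated molecules at ωB97M-V/def2-TZVP//B3LYP-D3(BJ)/def2-SVP in the gas phase: path 1, 19.9 kcal/mol; path 4, 21.3 kcal/mol; path 3, 22.7 kcal/mol, and path 2, 23.6 kcal/mol, about the same. The four span a range of 3.7 kcal/mol between the lowest and the highest value of the barrier in electronic energy above the separated molecules at ωB97M-V/def2-TZVP//B3LYP-D3(BJ)/def2-SVP in the gas phase in the series.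

Which path comes out ahead? Path 1 is favoured over path 4, of the paths computed. As for the gap between these two, the barrier in electronic energy above the separated molecules at ωB97M-V/def2-TZVP//B3LYP-D3(BJ)/def2-SVP in the gas phase of path 1 lies 1.4 kcal/mol below that of path 4.

What of the products? Among them, in rising order of the reaction energy in electronic energy between the separate, relaxed molecules of the two sides at ωB97M-V/def2-TZVP//B3LYP-D3(BJ)/def2-SVP in the gas phase: path 1, -36.6 kcal/mol, and path 2, -36.6 kcal/mol, about the same; path 4, -33.1 kcal/mol, and path 3, -32.5 kcal/mol, about the same. The small gap between the last two can only come from the conformers computed. Does the reaction energy go along with the barrier here?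

Among the four paths, in two of the three pairs that differ in both, the lower barrier in electronic energy above the separated molecules at ωB97M-V/def2-TZVP//B3LYP-D3(BJ)/def2-SVP in the gas phase goes with the lower reaction energy between the separate, relaxed molecules of the two sides, in the other one with the higher: the two do not go one way together; in two further pairs the barrier differs though the reaction energy does not.

Now the transition states side by side. In their position along the path, the transition state is central in all four paths.

How do the two new bonds of each path compare? At the transition state of path 1, N9-C3 and N7-C2 are about equally far along, while N7-C2 at the transition state of path 1, 2.15 Å, is longer than N9-C3, 2.09 Å. The exo form of the same bonds has its own contrast: N9-C3 at the transition state of path 2, 2.01 Å, is shorter than N7-C2, 2.27 Å. Across the other pair of paths, N7-C3 at the transition state of path 4, 2.09 Å, is shorter than N9-C2, 2.16 Å, and N7-C3 at the transition state of path 3, 2.08 Å, is shorter than N9-C2, 2.15 Å.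

Finally, paths 1 and 4 again. Path 1 has a 14.4 kcal/mol barrier in electronic energy above the separated molecules at B3LYP-D3(BJ)/def2-SVP in the gas phase on path 1. Path 4 has a 16.3 kcal/mol barrier in electronic energy above the separated molecules at B3LYP-D3(BJ)/def2-SVP in the gas phase on path 4.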